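What happens to the addition of a sulfur-bound hydroxyl group across a terminal alkyne when the group on the methylene carbon beside the triple bond is exchanged, 2-fluorophenyl in one reaction and trifluoromethyl in the other? One reaction is drawn as `Fc1ccccc1C[C:6]#[CH:7].C[S:3][OH:5]>>C[S@:3](/[CH:7]=[CH:6]/Cc1ccccc1F)=[O:5]`, the other as `FC(F)(F)C[C:6]#[CH:7].C[S:3][OH:5]>>C[S@:3](/[CH:7]=[CH:6]/CC(F)(F)F)=[O:5]`. The sulfur partner is `C[S:3][OH:5]` in both, and the alkyne is `Fc1ccccc1C[C:6]#[CH:7]` in one and `FC(F)(F)C[C:6]#[CH:7]` in the other. In both, H5 moves from O5 to C6 and S3 joins C7: C6-H5 and C7-S3 form, O5-H5 breaks, S3-O5 goes from a single to a double bond, and C6-C7, a triple bond in the alkyne, is a double bond in the product. The varied group stands on none of these atoms. It is attached to the methylene carbon joined to C6. That methylene carbon separates the group from C6, and C6 in turn separates it from C7. How high is the barrier in each member? Which of the three bonds differs between the two transition states? Where does each step end?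

The level is ωB97M-V/def2-TZVP//B3LYP-D3(BJ)/def2-SVP in the gas phase, the energies are given in electronic energy and a barrier is counted from the complex of the two partners, unless something else is named. From the 2-fluorophenyl member to the trifluoromethyl member the barrier in electronic energy above the complex of the two partners at ωB97M-V/def2-TZVP//B3LYP-D3(BJ)/def2-SVP in the gas phase goes down by 4.5 kcal/mol, from 23.1 kcal/mol to 18.6 kcal/mol.

Now the two transition states, one bond at a time. The methylene carbon stands next to C6. The bond to open with is C6-H5. C6-H5 at the transition state of the trifluoromethyl member, 1.52 Å, is longer than that bond at the transition state of the 2-fluorophenyl member, 1.47 Å. H5 is shared by this bond and the bond that breaks. The next bond to look at is O5-H5. O5-H5 at the transition state of the trifluoromethyl member, 1.11 Å, is shorter than that bond at the transition state of the 2-fluorophenyl member, 1.15 Å. That leaves C7-S3, at the terminal carbon of the alkyne, and the progress of all three bonds. For that progress, the bond orders are of Wiberg's kind, in the IAO basis, at B3LYP-D3(BJ)/def2-SVP. The two members are about the same in the C7-S3 distance, the share of its change in bond order that C6-H5 has made, the share of its change in bond order that C7-S3 has made and the share of its change in bond order that O5-H5 has made, all at the transition state.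

Which bond has come furthest within each member? O5-H5 and C6-H5 are about equally far along at the transition state of the 2-fluorophenyl member. O5-H5 and C6-H5 are about equally far along at the transition state of the trifluoromethyl member, and C7-S3 is further along than C6-H5 at the transition state of the trifluoromethyl member. At the transition state of the trifluoromethyl member, O5-H5 is less advanced than C7-S3. How far along the path does each transition state stand? The transition state is early in both members.

Where does each step end? The reaction energy in electronic energy between the minima at the two ends of the path at ωB97M-V/def2-TZVP//B3LYP-D3(BJ)/def2-SVP in the gas phase for the 2-fluorophenyl member, -24.0 kcal/mol, is higher than that for the trifluoromethyl member, -26.3 kcal/mol.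

The method behind the geometries gives a barrier for each member as well. The 2-fluorophenyl member has a barrier for the 2-fluorophenyl member of 20.6 kcal/mol in electronic energy above the complex of the two partners at B3LYP-D3(BJ)/def2-SVP in the gas phase. The trifluoromethyl member has a barrier for the trifluoromethyl member of 16.7 kcal/mol in electronic energy above the complex of the two partners at B3LYP-D3(BJ)/def2-SVP in the gas phase.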